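In `Brc1ccc([N+:6]([CH-:1][CH:7]=[CH2:8])=[CH2:5])cc1>>Brc1ccc([N:6]2[CH:1]=[CH:7][CH2:8][CH2:5]2)cc1` one bond has to be made, C5-C8, and no bond has to be broken. N6-C5 drops to a single bond, C7-C8 drops to a single bond, and C1-C7 rises to a double bond.

Read the reactant atom by atom. N6 carries the formal plus charge and has three neighbours: the bromophenyl ring, C5 and C1. C5 is a methylene end, joined to N6 by a double bond. C1 carries one hydrogen and the formal minus charge, and it is joined to C7. C7 is joined to C8 by a double bond, and C8 is a second methylene end. Along the chain from C5 through N6, C1 and C7 to C8, the two ends are the atoms of the new bond. The product `Brc1ccc([N:6]2[CH:1]=[CH:7][CH2:8][CH2:5]2)cc1` holds a ring of five atoms and has no formal charges. In it, C1 and C7 share the double bond, and C5 and C8 are methylene carbons joined to each other. N6 keeps the bromophenyl ring, and the bromine stands para to the nitrogen on both sides of the reaction.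

The step drawn here, read from left to right, is a 1,5-electrocyclisation of a C-vinyl azomethine ylide.

Open are the height of the path, the place of the transition state on it, and the course of C5-C8 along it. Energies are given in electronic energy at B3LYP-D3(BJ)/def2-SVP in the gas phase, unless something else is named, and a barrier is counted from the minimum at the reactant end of the path. The bond orders are of Wiberg's kind, in the IAO basis and the charges are IAO charges. The path runs in one stage.

How high does the path climb from the reactant end? The calculation finds a barrier of 8.7 kcal/mol in electronic energy above the minimum at the reactant end of the path at B3LYP-D3(BJ)/def2-SVP in the gas phase. Beside it stands a barrier of 8.0 kcal/mol in electronic energy above the minimum at the reactant end of the path at ωB97M-V/def2-TZVP//B3LYP-D3(BJ)/def2-SVP in the gas phase.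

Where does the transition state lie? The transition state comes at 34% of the stretch of the path in which the bonds change.

How far has the bond change come at that point? Judged by how far the bond change has come at the transition state, 31% (under 40% early, over 60% late), the transition state is early; the per cent of the stretch says where it lies on the way, which is another measure.

Where along the stretch does C5-C8 reach its midway mark? C5-C8 is half changed at 48% of the stretch of the path in which the bonds change.

What is the energy, and how long is C5-C8, on the other side of the transition state? 51% into the stretch of the path in which the bonds change, the electronic energy at B3LYP-D3(BJ)/def2-SVP in the gas phase stands at 6.0 kcal/mol above the minimum at the reactant end of the path; C5-C8 is 2.30 Å long (bond order 0.62).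

And at the close of the stretch, what are the energy and the length of C5-C8? 100% into that stretch the energy stands at -29.6 kcal/mol; C5-C8 is 1.74 Å long (bond order 0.96). The point at 100% of that stretch is not the path's end: its energy stands 13.8 kcal/mol above the minimum at the product end of the path. The step has a reaction energy in electronic energy between the minima at the two ends of the path at B3LYP-D3(BJ)/def2-SVP in the gas phase that comes to -43.4 kcal/mol.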